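`Fc1cc(F)cc([CH2:9][OH:3])c1.C[N:4]=[CH2:2]>>Fc1cc(F)cc([CH:9]=[O:3])c1.C[NH:4][CH3:2]`

`COC[CH2:9][OH:3].C[N:4]=[CH2:2]>>COC[CH:9]=[O:3].C[NH:4][CH3:2]`

Each of the two reactions drawn here, read from left to right, is an uncatalysed transfer of two hydrogens from an alcohol to an imine.

The 3,5-difluorophenyl member and the methoxymethyl member differ in one group, the one on C9: a benzene ring with fluorine on the two ring carbons meta to the carbon bonded to C9 in the former, a methylene carbon bearing a methoxy group in the latter. That group is bonded directly to C9, an atom that loses a bond, and none of its own bonds changes. Each alcohol is primary: C9 carries O3, H9 and one other hydrogen, and O3 carries H3. The partner is the same imine in both reactions, a molecule in which the methylene carbon C2 is doubly bonded to N4 and N4 bears a methyl group. Two bonds break, H9-C9 and O3-H3, and two bonds form, H9-C2 and H3-N4. H9 passes from carbon to carbon, and H3 from oxygen to nitrogen. C9-O3 rises to a double bond, and C2-N4 drops to a single bond. C9 becomes an aldehyde carbon, still bearing the varied group and one hydrogen: the 3,5-difluorophenyl member gives the corresponding benzaldehyde, the methoxymethyl member methoxyacetaldehyde. The amine is dimethylamine in both reactions: C2 has become a methyl carbon, and N4 carries the former H3.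

At 1.0 kcal/mol or less a gap counts as too close to call; the geometries come from B3LYP-D3(BJ)/def2-SVP for both levels; the zero of both barriers is the separated molecules; all barriers here are electronic energies in the gas phase. At B3LYP-D3(BJ)/def2-SVP the calculation gives 15.4 kcal/mol for the 3,5-difluorophenyl member and 19.7 kcal/mol for the methoxymethyl member; the 3,5-difluorophenyl member's is the lower by 4.3 kcal/mol. At B3LYP-D3(BJ)/def2-TZVP the barrier is 20.3 kcal/mol for the 3,5-difluorophenyl member and 24.6 kcal/mol for the methoxymethyl member: the two lie 4.3 kcal/mol apart, and the 3,5-difluorophenyl member has the lower barrier. Between B3LYP-D3(BJ)/def2-SVP and B3LYP-D3(BJ)/def2-TZVP the two barriers move by +4.9 kcal/mol (the 3,5-difluorophenyl member) and +4.9 kcal/mol (the methoxymethyl member); the gap, the methoxymethyl member's barrier less the 3,5-difluorophenyl member's, stays at +4.3 kcal/mol: unchanged to the tenth. Over 192 counted pairs, made of 189 reactions of this class, a barrier's move has a median size of 5.8 kcal/mol, a gap's move one of 0.3 kcal/mol, and eight of ten gaps move by no more than 0.8 kcal/mol; of the 103 pairs with a called gap at B3LYP-D3(BJ)/def2-SVP the order is the same at B3LYP-D3(BJ)/def2-TZVP for 87, the other way round for none and too close to call for 16; this pair is one of those counted. Where a further pair of the class comes in, carry the gap over from B3LYP-D3(BJ)/def2-SVP to B3LYP-D3(BJ)/def2-TZVP unchanged and allow 0.8 kcal/mol, which covers eight cases of ten; the barriers themselves move at least twice as far: 5.8 kcal/mol in the median against 0.3 kcal/mol; none of these numbers says how accurate either level is. Worked on this pair: a move of 0.0 kcal/mol, within the allowance of 0.8 kcal/mol; the order of the two holds, with the 3,5-difluorophenyl member the lower at B3LYP-D3(BJ)/def2-SVP as at B3LYP-D3(BJ)/def2-TZVP.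

How often such an estimate holds was counted on some computed cases of the class; for further cases it may hold less often.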